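Start at the reactant end of the path, with the open chain as drawn, and keep the labels in view: `CC(C)C[C:7]#[N+:2][CH-:3][C:8](C)=[CH2:1]>>CC(C)C[C:7]1=[N:2][CH:3]=[C:8](C)[CH2:1]1`. On the left, C7 carries the isobutyl group and is triple-bonded to N2. N2 bears the formal plus charge and is joined to C3, which holds one hydrogen and the formal minus charge. C3 is joined to C8, which holds a methyl group and is double-bonded to C1, a methylene end. The chain runs from C7 through N2, C3 and C8 to C1. On the right, the two ends of that chain are bonded to each other. The molecule there holds a five-membered ring and carries no formal charges.

The one new bond is C7-C1. The drawing asks for other changes along the chain as well. C3-C8 rises to a double bond, C8-C1 drops to a single bond, and C7-N2 goes from triple on the left to double on the right. C3-N2 is drawn single on both sides. The methyl group on C8 and the isobutyl group on C7 are the same on both sides. Nothing outside those five atoms changes its bonds in the drawing.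

The step drawn here, read from left to right, is a 1,5-electrocyclisation of a C-vinyl nitrile ylide.

A chemist planning this ring closure wants to know what the climb costs and where its top comes. For the energies, what follows is electronic energy at B3LYP-D3(BJ)/def2-SVP in the gas phase, with each barrier counted from the minimum at the reactant end of the path, wherever nothing else is named. For the bonds, by bond order is meant the Wiberg bond order in the IAO basis.

Where does the transition state lie? The transition state is reached at 34% of the stretch of the path in which the bonds change. How high is the climb? In the calculation, the ring closure faces a 12.6 kcal/mol barrier above the minimum at the reactant end of the path, in electronic energy at B3LYP-D3(BJ)/def2-SVP in the gas phase. Beside that stands a 10.0 kcal/mol barrier above the minimum at the reactant end of the path, in electronic energy at ωB97M-V/def2-TZVP//B3LYP-D3(BJ)/def2-SVP in the gas phase. How far has the bond change come at the transition state? Judged by how far the bond change has come at the transition state, 25% (under 40% early, over 60% late), the transition state is early; the per cent of the stretch says where it lies on the way, which is another measure.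

Turn to C7 and C1, the two atoms at the ends of the chain. At 49% of the stretch of the path in which the bonds change, the electronic energy at B3LYP-D3(BJ)/def2-SVP in the gas phase is 10.4 kcal/mol above the minimum at the reactant end of the path, with C7-C1 at 2.26 Å (bond order 0.50). How far along the stretch does C7-C1 reach the midpoint of its change? C7-C1 reaches half of its change at 53% of the stretch of the path in which the bonds change.

Stay with C7-C1, the ring bond. At 100% of the stretch of the path in which the bonds change, the electronic energy at B3LYP-D3(BJ)/def2-SVP in the gas phase is 28.1 kcal/mol below the minimum at the reactant end of the path, with C7-C1 at 1.65 Å (bond order 0.96). The path goes on beyond the point at 100% of that stretch: the energy there is still 13.1 kcal/mol above the minimum at the product end of the path. The step comes out with a reaction energy of -41.2 kcal/mol between the minima at the two ends of the path, in electronic energy at B3LYP-D3(BJ)/def2-SVP in the gas phase. On the same geometries the more reliable ωB97M-V/def2-TZVP gives this step a reaction energy of -49.6 kcal/mol.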